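The bonds to find in `COC(OC)[C@H]1C[C@@H:1]2[C:2](=O)[O:9][C@H:8]1[CH:7]=[CH:5]2>>O=[C:2]=[O:9].COC(OC)[C@H]1C[CH:1]=[CH:5][CH:7]=[CH:8]1` are C1-C2 and C8-O9, the two that have to break, and none has to be made. As drawn, from left to right, this step is a retro-Diels-Alder loss of carbon dioxide from the bicyclic adduct of a 2-pyrone and an alkene. The reactant is a bicycle with C1 and C8 as its bridgeheads, each carrying one hydrogen. Three links join them. One is the cyclic ester: C1 is bonded to the carbonyl carbon C2, C2 to the ring oxygen O9, and O9 to C8. Another is the alkene, with C5 on C1, C7 on C8, and a double bond between C5 and C7. The remaining link is a saturated two-carbon chain: a methylene on C1, and on C8 a ring carbon bearing a dimethoxymethyl group. Of the two bonds that break, C1-C2 is a carbon-carbon bond and C8-O9 a carbon-oxygen bond. C2 leaves with both its oxygens as carbon dioxide, and O9-C2 rises to a double bond. The other product is a six-membered carbon ring with two double bonds. In it C1-C5 rises to a double bond, C7-C8 rises to a double bond, and C5-C7 drops to a single bond. One level serves throughout, B3LYP-D3(BJ)/def2-SVP, and the energies are electronic; every barrier is taken from the reactant at its lowest located minimum; the structures are the gas-phase ones throughout, and a solvent model is laid on them in single-point calculations. The barrier of this step is 31.7 kcal/mol in the gas phase, 29.6 kcal/mol in a conductor-like polarizable continuum model of acetonitrile, and the shift is -2.1 kcal/mol. In the class as counted, 400 steps, the barrier shifts by a median of -1.8 kcal/mol, in eight of ten steps by -2.4 kcal/mol to -0.8 kcal/mol; this step is one of the counted; it lies within that span. As for a further step of this class, the barrier in the conductor-like model of acetonitrile is estimated as the one in the gas phase less 1.8 kcal/mol; the margin that goes with the estimate is 1.0 kcal/mol, the span's greatest distance from the median; no error of a continuum model is in that margin, only the spread of the shift; at 1.0 kcal/mol the margin is over half of the median's 1.8 kcal/mol: the rule says which way the barrier shifts rather than how far. Worked through for this step, 31.7 kcal/mol less 1.8 kcal/mol equals 29.9 kcal/mol, beside 29.6 kcal/mol computed in the conductor-like model of acetonitrile; the gap, 0.3 kcal/mol, lies inside the margin; had nothing been taken off, 2.1 kcal/mol would lie between the two.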